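I look at the drawing first. The step as drawn: `C[B:7](C)[C@H:5]1[CH:9]=[CH:1][CH:3]=[C:2]1C(F)(F)F>>C[B:7](C)[C@@:2]1(C(F)(F)F)[CH:5]=[CH:9][CH:1]=[CH:3]1`. B7 carries two methyl groups and sits on C5, a ring carbon that also bears one hydrogen. The ring has five carbons: C5, C9, C1, C3 and C2. C2 is the ring neighbour of C5 and bears the trifluoromethyl group. In the reactant, the double bonds are C1-C9 and C2-C3.

Now the product. B7 stands on C2, beside the trifluoromethyl group, and C5 keeps its hydrogen. So B7-C2 forms and B7-C5 breaks. C5-C9 rises to a double bond, and C3-C1 rises to a double bond. C2-C3 drops to a single bond, and C1-C9 drops to a single bond. I commit to that reading.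

As drawn, from left to right, this step is a [1,5]-sigmatropic shift of a boryl group around a cyclopentadiene ring.

The forecaster pictured the empty p orbital of boron bridging two adjacent ring carbons at the saddle point. The forecaster reasoned that the ring would donate electron density into that boron. It reasoned that the trifluoromethyl group on C2 would pull electron density out of the diene and weaken this donation. The barrier should then stand above that of an unsubstituted ring.

Next, the product side. The forecaster argued that C2 would become a quaternary center whose two substituents would have to splay apart. It reasoned that the trifluoromethyl group would lose its weak conjugative contact with the diene. It expected the product to lie above the reactant.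

Now I need energies. What follows is electronic energy at ωB97M-V/def2-TZVP on geometries from B3LYP-D3(BJ)/def2-SVP in the gas phase wherever nothing else is named, with each barrier counted from the minimum at the reactant end of the path.

Bare electronic energy comes first. The calculation places the saddle point at a 7.8 kcal/mol barrier in electronic energy above the minimum at the reactant end of the path at ωB97M-V/def2-TZVP//B3LYP-D3(BJ)/def2-SVP in the gas phase. The blind forecast of 14.0 kcal/mol for the barrier in electronic energy above the minimum at the reactant end of the path at ωB97M-V/def2-TZVP//B3LYP-D3(BJ)/def2-SVP in the gas phase was 6.2 kcal/mol too high.

I take the next kind of energy. Next comes a 7.8 kcal/mol barrier in electronic energy with zero-point energy above the minimum at the reactant end of the path at ωB97M-V/def2-TZVP//B3LYP-D3(BJ)/def2-SVP in the gas phase. Going from electronic energy to electronic energy with zero-point energy at B3LYP-D3(BJ)/def2-SVP in the gas phase moves the barrier, counted from the minimum at the reactant end of the path, by 0.0 kcal/mol, which counts as about the same.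

The enthalpy of activation is the heat needed at constant pressure to take the reactant up to the saddle point, with zero-point and thermal vibrational energy included. I write down a 7.2 kcal/mol barrier in enthalpy above the minimum at the reactant end of the path at ωB97M-V/def2-TZVP//B3LYP-D3(BJ)/def2-SVP in the gas phase. Going from electronic energy to enthalpy at B3LYP-D3(BJ)/def2-SVP in the gas phase moves the barrier, counted from the minimum at the reactant end of the path, by 0.6 kcal/mol, which counts as about the same.

Free energy is my next stop. Here the step shows a 9.5 kcal/mol barrier in free energy (harmonic, 1 atm) above the minimum at the reactant end of the path at ωB97M-V/def2-TZVP//B3LYP-D3(BJ)/def2-SVP in the gas phase. Going from electronic energy to free energy (harmonic, 1 atm) at B3LYP-D3(BJ)/def2-SVP in the gas phase raises the barrier, counted from the minimum at the reactant end of the path, by 1.7 kcal/mol.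

The low modes are the next thing to treat. That treatment gives an 8.9 kcal/mol barrier in free energy (low modes after Grimme, 1 atm) above the minimum at the reactant end of the path at ωB97M-V/def2-TZVP//B3LYP-D3(BJ)/def2-SVP in the gas phase.

The standard state remains. I note a 9.5 kcal/mol barrier in free energy (harmonic, 1 M) above the minimum at the reactant end of the path at ωB97M-V/def2-TZVP//B3LYP-D3(BJ)/def2-SVP in the gas phase. Beside it I put an 8.9 kcal/mol barrier in free energy (low modes after Grimme, 1 M) above the minimum at the reactant end of the path at ωB97M-V/def2-TZVP//B3LYP-D3(BJ)/def2-SVP in the gas phase.

Where does the step lead? The path ends at a reaction energy in electronic energy between the minima at the two ends of the path at ωB97M-V/def2-TZVP//B3LYP-D3(BJ)/def2-SVP in the gas phase that comes to 1.6 kcal/mol. The geometry method gives a reaction energy in electronic energy between the minima at the two ends of the path at B3LYP-D3(BJ)/def2-SVP in the gas phase that comes to 2.3 kcal/mol. The blind forecast of 3.0 kcal/mol for the reaction energy in electronic energy between the minima at the two ends of the path at ωB97M-V/def2-TZVP//B3LYP-D3(BJ)/def2-SVP in the gas phase was 1.4 kcal/mol too high, which counts as a hit.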